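What has to be made and broken in `C/[C:6](N)=[C:1](/C)[NH:9]C[CH:4]=[O:7]>>C[C@:6]1(N)[C@@H:4]([O-:7])C[NH+:9]=[C:1]1C`? C6-C4 forms. Nothing breaks outright, yet three drawn bonds are rewritten. N9-C1 rises to a double bond. C1-C6 drops to a single bond. C4-O7 drops to a single bond too. C6 carries its amino group and its methyl group on both sides of the arrow. In the drawn product, C6, C4, the methylene carbon, N9 and C1 make a five-membered ring, with a positive formal charge on N9 and a negative one on O7.

A sceptic reading any barrier for this step asks at once where the number comes from. The saddle point and the minima on both sides were optimised at B3LYP-D3(BJ)/def2-SVP in gas phase. The levels B3LYP/def2-SVP and M06-2X/def2-TZVP are single points on those geometries. So three things need to be known. What does leaving the geometry's own level do to the barrier? How far, and in which direction, does each change go? And what is the barrier itself at each level?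

A convention comes before any figure: unless something else is named, an energy here is an electronic energy at B3LYP-D3(BJ)/def2-SVP in the gas phase, and a barrier is counted from the minimum at the reactant end of the path.

Start with the level that keeps the basis set of the geometry's own level. In electronic energy in the gas phase, the change from B3LYP-D3(BJ)/def2-SVP to B3LYP/def2-SVP//B3LYP-D3(BJ)/def2-SVP raises the barrier, counted from the minimum at the reactant end of the path, by 1.6 kcal/mol.

Next comes the level with another functional and another basis set. In electronic energy in the gas phase, the change from B3LYP-D3(BJ)/def2-SVP to M06-2X/def2-TZVP//B3LYP-D3(BJ)/def2-SVP raises the barrier, counted from the minimum at the reactant end of the path, by 1.1 kcal/mol.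

Shifts alone leave the heights unstated, and a height is what anyone quoting this step has to give. The calculation starts from a barrier in electronic energy above the minimum at the reactant end of the path at B3LYP-D3(BJ)/def2-SVP in the gas phase that comes to 24.7 kcal/mol. Then comes a barrier in electronic energy above the minimum at the reactant end of the path at B3LYP/def2-SVP//B3LYP-D3(BJ)/def2-SVP in the gas phase that comes to 26.2 kcal/mol. Last stands a barrier in electronic energy above the minimum at the reactant end of the path at M06-2X/def2-TZVP//B3LYP-D3(BJ)/def2-SVP in the gas phase that comes to 25.7 kcal/mol.

One question remains open: how far apart do the two ends of the path lie, the open chain and the charged ring? For that gap the calculation has a reaction energy of 23.2 kcal/mol in electronic energy between the minima at the two ends of the path at B3LYP-D3(BJ)/def2-SVP in the gas phase. Then comes a reaction energy of 24.8 kcal/mol in electronic energy between the minima at the two ends of the path at B3LYP/def2-SVP//B3LYP-D3(BJ)/def2-SVP in the gas phase. Last stands a reaction energy of 21.6 kcal/mol in electronic energy between the minima at the two ends of the path at M06-2X/def2-TZVP//B3LYP-D3(BJ)/def2-SVP in the gas phase.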